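A: In `C[C:5](=O)[O:6]/[CH:7]=[CH:8]\[C:4](C1CC1)=[O:9]>>C[C:5](=O)[O:9]/[C:4](C1CC1)=[CH:8]\[CH:7]=[O:6]`, O9-C5 forms and O6-C5 breaks. The acetyl carbon C5 leaves one oxygen for the other.

B: And the chain between those two oxygens?

A: C4-C8 rises to a double bond, C7-O6 rises to a double bond, O9-C4 drops to a single bond and C8-C7 drops to a single bond.

B: Where does that leave the groups?

A: On the left, C7 carries O6 with the acetyl group, and C4 carries the ketone oxygen O9 and the three-membered ring. On the right, the acetyl group stands on O9, C4 still carries the three-membered ring, and C7 is a carbonyl carbon with O6.

A: As drawn, from left to right, this step is a 1,5-shift of an acyl group between the two oxygens of an enol ester of a 1,3-dicarbonyl compound.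

B: Where do the structures of this step come from?

A: The saddle point and the minima on both sides were optimised at B3LYP-D3(BJ)/def2-SVP, in the gas phase. Two further levels, PBE0-D3(BJ)/def2-SVP and ωB97X-D/6-311+G(d,p), are single points on those geometries.

B: Then two things are open. What does leaving the geometry's own level do to the barrier, and how high is the barrier at each level?

A: A convention for the energies: barriers are counted from the reactant at its lowest located minimum; unless something else is named they are given in electronic energy, in the gas phase, at B3LYP-D3(BJ)/def2-SVP.

B: Begin with the shifts, and with the level that keeps the basis set.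

A: For this saddle point, in electronic energy in the gas phase, the change from B3LYP-D3(BJ)/def2-SVP to PBE0-D3(BJ)/def2-SVP//B3LYP-D3(BJ)/def2-SVP moves the barrier, counted from the reactant at its lowest located minimum, by 0.7 kcal/mol, which counts as about the same.

B: And the level with the other functional and the other basis set?

A: On those same structures, in electronic energy in the gas phase, the change from B3LYP-D3(BJ)/def2-SVP to ωB97X-D/6-311+G(d,p)//B3LYP-D3(BJ)/def2-SVP raises the barrier, counted from the reactant at its lowest located minimum, by 3.5 kcal/mol.

B: Now the barriers themselves, in the same order of levels.

A: Keeping the structures of the saddle point and of the minima on both sides as B3LYP-D3(BJ)/def2-SVP gave them, the barrier in electronic energy above the reactant at its lowest located minimum in the gas phase is 13.2 kcal/mol at B3LYP-D3(BJ)/def2-SVP, 13.9 kcal/mol at PBE0-D3(BJ)/def2-SVP and 16.7 kcal/mol at ωB97X-D/6-311+G(d,p).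

B: What lies between the two sides, `CC(=O)O/C=C\C(=O)C1CC1` and `CC(=O)O/C(=C\C=O)C1CC1`?

A: The geometry's own level gives a 1.7 kcal/mol reaction energy in electronic energy between the separate, relaxed molecules of the two sides at B3LYP-D3(BJ)/def2-SVP in the gas phase. The single point with the same basis set gives a 2.5 kcal/mol reaction energy in electronic energy between the separate, relaxed molecules of the two sides at PBE0-D3(BJ)/def2-SVP//B3LYP-D3(BJ)/def2-SVP in the gas phase. The third level gives a 3.0 kcal/mol reaction energy in electronic energy between the separate, relaxed molecules of the two sides at ωB97X-D/6-311+G(d,p)//B3LYP-D3(BJ)/def2-SVP in the gas phase.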